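I start with what is drawn. One reactant is `[H]/N=C\O`, with labels `[H]/[N:7]=[CH:4]\O`. Its carbon C4 carries a hydroxyl group and a hydrogen, and it is doubly bonded to N7, which bears one hydrogen. The other reactant is `CC1(C)C=N1`, with labels `C[C:1]1([CH3:8])C=[N:5]1`. That is a ring of three atoms. C1 sits in it and carries two methyl groups. One of those methyl carbons is C8, and H8 is one of its hydrogens. N5 is the ring nitrogen, singly bonded to C1 and doubly bonded to the remaining ring carbon.

Now the product, `C[C:1](/C=[N:5]\[CH:4](O)[NH2:7])=[CH2:8]`. I go through the bonds one by one. C4-N5 forms. N7-H8 forms. C8-H8 breaks. C1-N5 breaks, so the small ring opens. C4-N7 drops to a single bond. C1-C8 rises to a double bond. The reacting atoms C1, C8, H8, N7, C4 and N5 close a loop of six.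

What would one expect from the structures alone? The forecaster reasoned that N5 would add to C4 while C1-N5 stretched and gave way. It thought that C1 would then be left short of electrons. The forecaster argued that only then would the methyl hydrogen be acidic enough to move to N7. It therefore expected C1-N5 to change before N7-H8, and it expected a path in two stages through one transition state. The forecaster pictured the heavy-atom skeleton as largely rearranged at that transition state, so it expected a late one. It also expected the breaking of an ordinary methyl carbon-hydrogen bond and the separation of charge to cost energy, and it guessed a barrier on those grounds.

Now I walk the path. Two conventions before any number. As to what I count, bond orders are Wiberg bond orders in the IAO basis. As to the energies, energies are given in electronic energy at B3LYP-D3(BJ)/def2-SVP in the gas phase, unless something else is named, and a barrier is counted from the complex of the two partners.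

I look at the reactant end and ask where H8 sits and how the small ring stands there. In the calculation, 1% into the stretch of the path in which the bonds change, the electronic energy at B3LYP-D3(BJ)/def2-SVP in the gas phase stands at 15.0 kcal/mol above the complex of the two partners; C4-N5 is 2.57 Å long (bond order 0.02), N7-H8 is 1.95 Å long (0.05), C8-H8 is 1.10 Å long (0.89), C1-N5 is 1.68 Å long (0.82).

Next I want a point past the top. I look at the same four bonds again. There, 49% into that stretch the energy stands at 32.4 kcal/mol; C4-N5 is 2.37 Å long (bond order 0.32), N7-H8 is 1.05 Å long (0.77), C8-H8 is 1.78 Å long (0.11), C1-N5 is 2.19 Å long (0.15).

Where is the top itself? The computed path says that the transition state lies at 40% of the stretch of the path in which the bonds change. On its position: the blind forecast that the transition state would be late does not hold: judged by how far the bond changes have come, the transition state is central.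

What about the sequence? For the ring bond against the new carbon-nitrogen bond, along the path C1-N5 changes before C4-N5. For the hydrogen's arrival, along the path N7-H8 changes before C4-N5. So the forecast that N5 would add to C4 as the ring opened, and before the hydrogen moved, does not hold. The two bonds to H8 are the next pair to check, and along the path C8-H8 and N7-H8 change together. As for the ring bond set against the hydrogen's arrival, the blind forecast that C1-N5 would change before N7-H8 along the path stays open: the calculation does not settle it. The forecast that the path would run in two stages does not hold: along the path the bonds change in one stage.

How high is the top? The path's own level yields a barrier of 39.9 kcal/mol in electronic energy above the complex of the two partners at B3LYP-D3(BJ)/def2-SVP in the gas phase. The single-point energy on the same geometries yields a barrier of 49.9 kcal/mol in electronic energy above the complex of the two partners at ωB97M-V/def2-TZVP//B3LYP-D3(BJ)/def2-SVP in the gas phase. Regarding the height, the blind forecast of 30.0 kcal/mol for the barrier in electronic energy above the complex of the two partners at B3LYP-D3(BJ)/def2-SVP in the gas phase came out 9.9 kcal/mol too low.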